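Methoxycarbonyl member: `COC(=O)[N-:1]/[N+:5](C)=[N:8]/C.C1C[CH:9]=[CH:7]O1>>COC(=O)[N:1]1[N:5](C)[N:8](C)[C@@H:7]2OCC[C@H:9]12`

Trifluoroacetyl member: `C/[N:8]=[N+:5](\C)[N-:1]C(=O)C(F)(F)F.C1C[CH:9]=[CH:7]O1>>C[N:8]1[N:5](C)[N:1](C(=O)C(F)(F)F)[C@H:9]2CCO[C@@H:7]12`

One class holds both reactions shown: taken from left to right as drawn, either one is a 1,3-dipolar cycloaddition of an azimine to an alkene.

One change between the two: the methoxycarbonyl member has a methoxycarbonyl group on N1, and the trifluoroacetyl member has a trifluoroacetyl group there. Each atom label names the same atom in both members.

Left-hand side, two molecules. One is the azimine: the chain N1, N5, N8, with a negative formal charge on N1, a positive one on N5, a double bond between N5 and N8, and a methyl group on each of N5 and N8. The other is a ring of five atoms with one oxygen in it; its double bond is C7-C9, and C7 is the alkene carbon bonded to the ring oxygen.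

Right-hand side, one molecule: two rings sharing C7-C9, the oxygen ring and a new ring of five atoms, N1, N5, N8, C7, C9. New on this side are N8-C7 and N1-C9. N8-N5 drops to a single bond, and C7-C9 drops to a single bond. The formal charges on N1 and N5 are gone.

Where the group sits: on both sides it stands on N1, an atom with a new bond on the right-hand side. Its carbonyl carbon is bonded directly to N1. The atoms that differ between the members, the methoxy oxygen or the trifluoromethyl carbon, are attached to that carbonyl carbon, one atom beyond N1.

One definition serves both members: right-hand side less left-hand side, taken between the separate, relaxed molecules of the two sides; only the medium changes; the reaction energies stay electronic and at B3LYP-D3(BJ)/def2-SVP; structures are not part of the comparison: reactants and products are the gas-phase ones in both media; which member has the lower, that is the more negative, reaction energy is said only for differences above 1.0 kcal/mol.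

In the gas phase the methoxycarbonyl member shows a reaction energy of -49.0 kcal/mol, the trifluoroacetyl member one of -46.9 kcal/mol: a difference of 2.1 kcal/mol, and the methoxycarbonyl member lies lower.

In a conductor-like polarizable continuum model of acetonitrile, -41.8 kcal/mol is computed as the reaction energy of the methoxycarbonyl member, -40.0 kcal/mol as that of the trifluoroacetyl member; the two differ by 1.8 kcal/mol, with the methoxycarbonyl member the lower.

On paper, the trifluoroacetyl member's reaction forwards and the methoxycarbonyl member's backwards add up to an exchange, whose energy is the trifluoroacetyl member's reaction energy less the methoxycarbonyl member's.

Putting the conductor-like model of acetonitrile in place of the gas phase shifts the methoxycarbonyl member's reaction energy by +7.2 kcal/mol and the trifluoroacetyl member's by +6.9 kcal/mol; the difference between the two changes by 0.3 kcal/mol, from +2.1 kcal/mol to +1.8 kcal/mol.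

Within the class (289 counted pairs from 214 reactions), by size, reaction energies shift by 6.1 kcal/mol in the median and differences change by 1.0 kcal/mol; eight in ten differences change by no more than 1.7 kcal/mol; a lower member can be named in the gas phase in 224 pairs: in the conductor-like model of acetonitrile the same member is lower in 193, the other in 1, and the call is too close in 30; this pair is part of that count.

In the case of one more pair from this class, the difference in the gas phase is kept as the estimate in the conductor-like model of acetonitrile, with 1.7 kcal/mol either way covering eight cases out of ten; in 193 of the 224 ranked pairs the lower member stays the same; for a single reaction energy the median shift is 6.1 kcal/mol, two times the difference's 1.0 kcal/mol or more; the 1.7 kcal/mol reflects how the differences scatter, not how accurate the continuum model is.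

Carried over unchanged, this pair's difference would be off by 0.3 kcal/mol, within the 1.7 kcal/mol allowed; in the gas phase as in the conductor-like model of acetonitrile, the lower reaction energy belongs to the methoxycarbonyl member.

How often such an estimate holds was counted on some computed cases of the class; for further cases it may hold less often.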